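Student: How close can someone come to this step from the structures alone, `CC[C:3]#[N+:6][CH2-:8].[CH:5]#[CH:7]>>CC[C:3]1=[N:6][CH2:8][CH:7]=[CH:5]1`?

Tutor: Start with what the forecaster could see, and what it could not. It could see the two structures and the two bonds that form; the calculation's energies, lengths and charges stayed hidden from it. As drawn, from left to right, this step is a 1,3-dipolar cycloaddition of a nitrile ylide to an alkyne. Partner A is `[CH2-:8][N+:6]#[C:3]CC`, which bears C3, N6 and C8, and partner B is `[CH:5]#[CH:7]`, which bears C5 and C7.

Read the drawing with me. In partner A, C3 carries the ethyl group and is joined by a triple bond to N6, which bears a formal plus charge. N6 is joined in turn to C8, a methylene end with a formal minus charge. In partner B, C5 and C7 are joined by a triple bond, and each carries one hydrogen. The new bonds are C3-C5 and C8-C7, so the two ends of the chain through N6 both reach across to partner B. C5-C7 is triple in partner B and double in the product. The product `CCC1=NCC=C1` holds a five-membered ring with one nitrogen in it, and that nitrogen is doubly bonded to the ring carbon that bears the ethyl group.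

From here the forecaster reasoned toward a barrier. It reasoned that partner A would be a reactive dipole with a high-lying occupied orbital. Even an unactivated alkyne should then be attacked easily. Partner A would have to bend at C3 to reach the transition state, and that bending should be the main cost. Partner B should distort only slightly. The forecaster expected a low barrier above the complex of the two partners.

The forecaster argued that C3 would bend most readily and would carry the larger coefficient of the dipole's empty orbital. C3-C5 should therefore be the shorter forming bond. C8 was thought to be more nucleophilic (probably a mistake, as the more nucleophilic end of such a nitrile ylide is usually the nitrile carbon, C3) but less ready to distort. Partner B was thought to give no strong electronic bias, so the difference between the two lengths should be moderate. A low barrier and a strongly exergonic step should place the transition state early. Both forming bonds should still be long there.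

Now to the calculation. The path runs in one stage, and its transition state has a single imaginary frequency of 340i cm-1. How do the two forming bonds share that motion? Of the stretching of the two forming bonds in the imaginary mode, C3-C5 makes up 31%.

How long are they at that point? The optimised structure has C3-C5 measuring 2.46 Å at the transition state. The forecast of 2.25 Å for C3-C5 came out 0.21 Å too short. The other forming bond shows C8-C7 measuring 2.52 Å. The forecast of 2.55 Å for C8-C7 came out 0.03 Å too long, which counts as a hit. For comparison, the computed path ends with C3-C5 measuring 1.48 Å at the product end of the path and C8-C7 measuring 1.50 Å.

What else can we read from the bonds? By bond order is meant the Wiberg bond order in the IAO basis, by charge the IAO charge, at B3LYP-D3(BJ)/def2-SVP. The two forming bonds carry a bond order of 0.21 for C3-C5 at the transition state and a bond order of 0.20 for C8-C7. Inside the partners, the calculation has a bond order of 2.73 for C5-C7 and a bond order of 1.46 for C8-N6. C3-C5 stands at 18% of its change in bond order, and C8-C7 stands at 20% of its change in bond order. The blind forecast that the transition state would be early holds: the transition state is early.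

Charge shifts between the partners as well: partner A has given up 0.11 e of charge at the transition state, and partner B has taken up 0.11 e of charge at the transition state. Across the frontier orbitals of the two partners, the gap from the HOMO of partner A to the LUMO of partner B at B3LYP-D3(BJ)/def2-SVP, 6.3 eV, is smaller than the gap from the HOMO of partner B to the LUMO of partner A at B3LYP-D3(BJ)/def2-SVP, 7.9 eV.

How high is the climb, then? The setting, unless another is named: free energy (harmonic, 1 atm), ωB97X-D/def2-TZVP//B3LYP-D3(BJ)/def2-SVP, the gas phase, with a barrier measured from the complex of the two partners. The electronic distortion energy of partner B at B3LYP-D3(BJ)/def2-SVP in the gas phase, 4.8 kcal/mol, is smaller than that of partner A, 8.9 kcal/mol. Next comes an electronic interaction energy of -9.3 kcal/mol between the two distorted partners at the transition state at B3LYP-D3(BJ)/def2-SVP in the gas phase. For the whole step, the calculation has a reaction energy that comes to -84.2 kcal/mol between the minima at the two ends of the path, in free energy (harmonic, 1 atm) at ωB97X-D/def2-TZVP//B3LYP-D3(BJ)/def2-SVP in the gas phase. One figure for the climb is a barrier of 4.5 kcal/mol above the separated molecules, in electronic energy at B3LYP-D3(BJ)/def2-SVP in the gas phase. The figure that answers your question is a barrier of 14.2 kcal/mol above the complex of the two partners, in free energy (harmonic, 1 atm) at ωB97X-D/def2-TZVP//B3LYP-D3(BJ)/def2-SVP in the gas phase. The blind forecast of 12.0 kcal/mol for the barrier in free energy (harmonic, 1 atm) above the complex of the two partners at ωB97X-D/def2-TZVP//B3LYP-D3(BJ)/def2-SVP in the gas phase came out 2.2 kcal/mol too low.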